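We start with the reaction on the board: `[H]/[N:5]=[N:2]/C[CH:7](C(C)C)[OH:1]>>CC(C)[C:7](C[NH:2][NH2:5])=[O:1]`. On the way to the transition state, is it the carbinol carbon, the one bearing the hydroxyl group and the isopropyl group, whose charge changes toward positive by the greatest amount?

On the left a diazene hangs on a methylene group next to a secondary alcohol carbon; on the right stands a ketone with a hydrazine group. As drawn, N2-H7 forms, N5-H1 forms, C7-H7 breaks and O1-H1 breaks.

Reactant end of the path, transition state, product end: in that order, the named atoms' IAO charges, at B3LYP-D3(BJ)/def2-SVP, in e: H7 0.09, 0.08, 0.22; C7 0.10, 0.20, 0.37; O1 -0.56, -0.55, -0.42; H1 0.33, 0.26, 0.23; N5 -0.28, -0.30, -0.47; N2 -0.10, -0.11, -0.30.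

C7 is the alcohol carbon, flanked by the isopropyl group and the methylene group, and the largest shift toward positive charge among the named atoms on the way to the transition state is C7's: 0.10 e. In the drawing C7 sits next to the O1-H1 bond, joined directly to O1. Of the whole shift in charge on the named atoms the larger part lies after the transition state.

Once more in the order reactant end of the path, transition state, product end, the bonds that change have these Wiberg orders (IAO basis, at B3LYP-D3(BJ)/def2-SVP): N2-H7 0.00, 0.33, 0.91; N5-H1 0.08, 0.72, 0.92; C7-H7 0.92, 0.52, 0.00; O1-H1 0.79, 0.18, 0.01; C7-O1 0.98, 1.34, 1.86; N2-N5 1.96, 1.41, 1.02.

O1-H1 is the bond of the hydroxyl group, N2-H7 the bond to the nitrogen that carries the methylene group, and at the transition state O1-H1, which breaks, has gone through 78% of its change in bond order, the most among the bonds that form or break, and N2-H7, which forms, through 36%, the least. Over the bonds that form or break (N2-H7, N5-H1, C7-H7 and O1-H1), and not over those that only change their order, the synchronicity at the transition state comes to 0.79; at 1 all of them would have gone through the same share of their change in bond order. In the mode that belongs to the single imaginary frequency of 1170i cm-1 at the transition state, N2-H7 has the largest share of the stretching of the four forming and breaking bonds: 53%.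

The reacting atoms make a ring of six atoms at the transition state. For this double hydrogen transfer from the alcohol end to the diazene group, we read from the calculation a barrier in electronic energy above the minimum at the reactant end of the path at ωB97M-V/def2-TZVP//B3LYP-D3(BJ)/def2-SVP in the gas phase that comes to 55.6 kcal/mol.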